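Which bonds change in `FC(F)[C:8](=[S:9])[O:7][c:5]1ccccc1>>FC(F)[C:8]([S:9][c:5]1ccccc1)=[O:7]`, and what barrier does the step carry? C5-S9 has to be made and C5-O7 has to be broken. The step drawn here, read from left to right, is a 1,3 shift of an aryl group from oxygen to sulfur in O-aryl thiono compounds. The reactant `FC(F)[C:8](=[S:9])[O:7][c:5]1ccccc1` is a thiono ester of difluoroacetic acid. C8 is doubly bonded to S9, singly bonded to O7, and carries a difluoromethyl group. O7 links C8 to C5, a carbon of a phenyl ring with no other substituent, and S9 has no other neighbour. C5 bears no hydrogen, and its two neighbours in the ring are carbons that each bear one. C8 is the one atom between O7 and S9, and no atom of the neutral molecule carries a formal charge. The product `[O:7]=[C:8]([S:9][c:5]1ccccc1)C(F)F` is a thiol ester: S9 now bridges C8 and C5, and O7 is a carbonyl oxygen bonded to C8 alone. O7-C8 rises to a double bond and C8-S9 drops to a single bond. Geometries from B3LYP-D3(BJ)/def2-SVP; on them electronic energies in the gas phase, barriers from the reactant at its lowest located minimum. This step's barrier reads 43.6 kcal/mol at B3LYP-D3(BJ)/def2-SVP and 41.8 kcal/mol at B3LYP-D3(BJ)/def2-TZVP, a move by -1.8 kcal/mol. Eight of ten of the 253 steps of its class computed alike show a move between -2.5 kcal/mol and -1.9 kcal/mol, with a median of -2.3 kcal/mol: this step lies over the upper end of that span. The B3LYP-D3(BJ)/def2-TZVP barrier of a next step computed alike is estimated from its B3LYP-D3(BJ)/def2-SVP barrier by adding the class's median, and 0.4 kcal/mol is the allowance: for eight of ten or more of the counted steps the allowance was enough. The bare distance between this step's two barriers is 1.8 kcal/mol; the sum with the median is 41.3 kcal/mol, 0.5 kcal/mol the distance left: outside the allowance. This step belongs to the 253 steps counted.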